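`COc1ccc([Se:7]C)cc1.C[C:6](=[O:1])[O:5][OH:2]`

The bonds to be made are Se7-O2 and H2-O1, and the bonds to be broken are O2-H2 and O2-O5, all read straight off the labels of the drawn reaction: `COc1ccc([Se:7]C)cc1.C[C:6](=[O:1])[O:5][OH:2]>>COc1ccc([Se@@:7](C)=[O:2])cc1.C[C:6]([OH:1])=[O:5]`. As drawn, from left to right, this step is an oxidation of a selenide to the selenoxide by a peracid.

On the left stands `COc1ccc([Se:7]C)cc1`, a benzene ring with a methoxy group on one ring carbon and, para to it, the selenium Se7. Se7 has two carbon neighbours: that ring carbon and a methyl group. Beside it stands peracetic acid, `C[C:6](=[O:1])[O:5][OH:2]`. Here C6 carries a methyl group, is double-bonded to O1 and single-bonded to O5, and O5 is joined to O2, which bears H2. O2 has two neighbours on the left, O5 and H2, and one on the right, Se7.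

On the right stand two molecules. The selenoxide `COc1ccc([Se@@:7](C)=[O:2])cc1` has three groups on Se7: the aryl ring, the methyl group and O2, drawn with a double bond. The selenium is drawn as a stereocentre. O2 leaves O5 and passes to Se7.

The other product is acetic acid, `C[C:6]([OH:1])=[O:5]`. H2 leaves O2 and passes to O1, and O1 becomes the hydroxyl oxygen. C6-O1 drops to a single bond. O5-C6 rises to a double bond, and O5 becomes the carbonyl oxygen.

A reaction energy is the difference between the separate, relaxed molecules of the two sides; the energies are electronic, in the gas phase; one set of geometries, optimised at B3LYP-D3(BJ)/def2-SVP, serves both levels. The reaction energy of this step is -25.8 kcal/mol at B3LYP-D3(BJ)/def2-SVP, -31.5 kcal/mol at ωB97M-V/def2-TZVP: a shift of -5.7 kcal/mol. Within the class, over 36 counted steps, the shift has a median of -5.4 kcal/mol, eight of ten from -6.0 kcal/mol to -4.1 kcal/mol; this step, one of those counted, lies inside that span. As to a further step of the class, the reaction energy at ωB97M-V/def2-TZVP is estimated as the one at B3LYP-D3(BJ)/def2-SVP less 5.4 kcal/mol, allowing 1.3 kcal/mol, as far as that span reaches from the median; what the margin covers is the shift's spread among the counted steps, not the error of either level. Applied to this step, the rule turns -25.8 kcal/mol into -31.2 kcal/mol (less 5.4 kcal/mol), against -31.5 kcal/mol at ωB97M-V/def2-TZVP, 0.3 kcal/mol away, inside the margin.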